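In `c1coc(-c2ccc[n:9]c2)c1.C[C:3](=[O:8])[O:4][OH:5]>>c1coc(-c2ccc[n+:9]([O-:5])c2)c1.C[C:3]([OH:8])=[O:4]`, the bonds that have to be made are N9-O5 and H5-O8, and the bonds that have to be broken are O5-H5 and O5-O4. As drawn, from left to right, this step is an oxidation of a pyridine at nitrogen to its N-oxide by a peracid.

The left side holds two molecules. One of them, `c1c[n:9]cc(-c2ccco2)c1`, consists of a six-membered pyridine ring and a five-membered furan ring joined by a single bond. That link runs from the furan carbon next to the furan oxygen to a pyridine carbon separated from N9 by one ring carbon. N9 is the pyridine nitrogen; its two neighbours are ring carbons, and it carries no formal charge on this side. The other molecule, `C[C:3](=[O:8])[O:4][OH:5]`, is peracetic acid. In it, C3 bears a methyl group, a double bond to O8 and a single bond to O4, and the chain continues from O4 to O5 and from O5 to H5.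

The right side also holds two molecules. In `[O-:5][n+:9]1cccc(-c2ccco2)c1`, O5 is bonded to N9 as a terminal oxygen, with a formal positive charge on N9 and a formal negative charge on O5, and the molecule as a whole is neutral. O5 passes from O4 to N9, and H5 passes from O5 to O8. The second product, `C[C:3](=[O:4])[OH:8]`, is acetic acid. Its hydroxyl oxygen is O8, the carbonyl oxygen of the peracid, as C3-O8 drops to a single bond. Its carbonyl oxygen is O4, the inner peroxide oxygen of the peracid, as O4-C3 rises to a double bond.

Both levels are run on one set of geometries, from B3LYP-D3(BJ)/def2-SVP; by reaction energy is meant the difference between the separate, relaxed molecules of the two sides; all energies are electronic energies in the gas phase. For this step the calculation gives a reaction energy of -25.3 kcal/mol at B3LYP-D3(BJ)/def2-SVP and of -21.4 kcal/mol at ωB97M-V/def2-TZVP: a shift of +3.9 kcal/mol. Among the 58 steps counted for this class, the median shift is +4.1 kcal/mol, with eight of ten between +3.8 kcal/mol and +5.0 kcal/mol; this step, one of those counted, lies inside that span. Given a further step of the class, its reaction energy at B3LYP-D3(BJ)/def2-SVP plus 4.1 kcal/mol stands for the one at ωB97M-V/def2-TZVP, allowing 0.9 kcal/mol, that span's farthest reach from its median; what the margin covers is the shift's spread among the counted steps, not the error of either level. This step by the rule: -25.3 kcal/mol plus 4.1 kcal/mol comes to -21.2 kcal/mol, against -21.4 kcal/mol at ωB97M-V/def2-TZVP; 0.2 kcal/mol apart, inside the margin.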